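I start with what is drawn. One partner is `CC(=O)[C:8]#[N+:6][N-:4]C`. Its chain runs N4, N6, C8. N4 bears a methyl group and the formal negative charge. N6 bears the formal positive charge and is drawn with a triple bond to C8. C8 carries an acetyl group. The other partner is `C[C:7]#[C:9]Br`. C7 holds a methyl group, C9 holds the bromine, and a triple bond joins them.

Now the product, `CC(=O)[c:8]1[n:6][n:4](C)[c:7](C)[c:9]1Br`. It is a ring of five atoms as drawn: C8, N6, N4, C7, C9. I read the connections one by one. C8 is now joined to C9, so C8-C9 forms. N4 is now joined to C7, so N4-C7 forms. That puts the acetyl carbon next to the bromine carbon, and the two methyl-bearing atoms next to each other. The whole change reads `CC(=O)[C:8]#[N+:6][N-:4]C.C[C:7]#[C:9]Br>>CC(=O)[c:8]1[n:6][n:4](C)[c:7](C)[c:9]1Br`. The reacting atoms form a ring of five atoms at the transition state.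

I write down my questions. How many stages does the path have? Where on it does the transition state lie? How far have the two new bonds come there? How high is the barrier? I answer none of them yet.

I need conventions for the numbers. For the bonds, bond orders are Wiberg bond orders in the IAO basis and charges are IAO charges. For the rest, energies are given in electronic energy at B3LYP-D3(BJ)/def2-SVP in the gas phase, unless something else is named, and a barrier is counted from the complex of the two partners.

I begin at the reactant end and look at the two gaps that must close, carbon to carbon and nitrogen to carbon. In the calculation, 3% into the stretch of the path in which the bonds change, the electronic energy at B3LYP-D3(BJ)/def2-SVP in the gas phase stands at 15.2 kcal/mol above the complex of the two partners; C8-C9 is 2.56 Å long (bond order 0.08), N4-C7 is 2.64 Å long (0.06).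

Next question: the shape of the path. The computed profile settles it: the path has a single stage.

I move on to the top. By the computed path, the transition state lies at 18% of the stretch of the path in which the bonds change. I want the two gaps at that very place. There, 18% into the stretch of the path in which the bonds change, the electronic energy at B3LYP-D3(BJ)/def2-SVP in the gas phase stands at 17.5 kcal/mol above the complex of the two partners; C8-C9 is 2.33 Å long (bond order 0.22), N4-C7 is 2.50 Å long (0.15). How do the two new bonds compare at this point? By their computed progress, C8-C9 and N4-C7 are about equally far along at the transition state. And the place of the top itself: judged by how far the bond changes have come, the transition state is early.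

I take the barrier next. The path's own level yields a barrier in electronic energy above the complex of the two partners at B3LYP-D3(BJ)/def2-SVP in the gas phase that comes to 17.5 kcal/mol. A second level on the same geometry yields a barrier in electronic energy above the complex of the two partners at ωB97M-V/def2-TZVP//B3LYP-D3(BJ)/def2-SVP in the gas phase that comes to 18.3 kcal/mol.

Beyond the top I mark where each new bond reaches its midpoint. For the carbon-carbon bond, C8-C9 is half changed at 43% of the stretch of the path in which the bonds change. For the nitrogen-carbon bond, N4-C7 is half changed at 59% of that stretch.

Last, the product end. I look at the same two bonds once again, now as edges of the closed ring, and at the energy there. The calculation finds that 98% into the stretch of the path in which the bonds change, the electronic energy at B3LYP-D3(BJ)/def2-SVP in the gas phase stands at 74.8 kcal/mol below the complex of the two partners; C8-C9 is 1.46 Å long (bond order 1.22), N4-C7 is 1.50 Å long (1.13).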